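A first look at the structures brings one thought: a diene and a vinyl group on the same chain are going to meet, `C(C[CH:7]=[CH2:2])C/[CH:8]=[CH:9]/[CH:1]=[CH:5]/C1CC1>>C1C[C@@H:7]2[CH2:2][C@H:5](C3CC3)[CH:1]=[CH:9][C@@H:8]2C1`. The step drawn here, read from left to right, is an intramolecular Diels-Alder reaction. The diene runs through C8, C9, C1 and C5, and a cyclopropyl group sits on C5. The vinyl group C7-C2 is joined to C8 through a chain of three methylene carbons. As drawn, C8-C7 and C5-C2 form, C9-C1 rises to a double bond, and C8-C9, C1-C5 and C7-C2 drop to single bonds. The product has a five-membered ring fused to a six-membered ring.

The forecaster judged the terminal alkene to be unactivated and the diene to be without strong polarization. It reasoned that the tether would hold the partners together and spare much of the entropic cost of an intermolecular version. The forecaster argued that the short chain would still have to fold for the cis fusion, and that the unpolarized all-carbon system would keep the electronic cost up. The forecaster concluded with a definite figure for the barrier on those grounds.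

The two forming bonds were expected to be unequal. The forecaster reasoned that the short chain would constrain C8-C7 and draw it tight. It thought that the cyclopropyl group would ease partial radical or cationic character at C5, and it expected C5-C2 to stay noticeably longer. Both distances should lie between a finished bond and the open reactant, and the forecaster concluded that the transition state would be central.

Now the calculation. For all the energies here, the level is B3LYP-D3(BJ)/def2-TZVP//B3LYP-D3(BJ)/def2-SVP in the gas phase, the energies are given in free energy (harmonic, 1 atm) and a barrier is counted from the reactant at its lowest located minimum, unless something else is named. The climb from the open chain comes out as a barrier that comes to 30.6 kcal/mol above the reactant at its lowest located minimum, in free energy (harmonic, 1 atm) at B3LYP-D3(BJ)/def2-TZVP//B3LYP-D3(BJ)/def2-SVP in the gas phase. The blind forecast of 27.5 kcal/mol for the barrier in free energy (harmonic, 1 atm) above the reactant at its lowest located minimum at B3LYP-D3(BJ)/def2-TZVP//B3LYP-D3(BJ)/def2-SVP in the gas phase proved 3.1 kcal/mol too low. The step as a whole carries a -17.5 kcal/mol reaction energy between the reactant and the product, each at its lowest located minimum, in free energy (harmonic, 1 atm) at B3LYP-D3(BJ)/def2-TZVP//B3LYP-D3(BJ)/def2-SVP in the gas phase.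

Next comes the geometry of the saddle point. The optimised structure has C8-C7 measuring 2.27 Å at the transition state. The forecast of 2.15 Å for C8-C7 proved 0.12 Å too short, which counts as a hit. At the other end of the diene the structure has C5-C2 measuring 2.20 Å. The forecast of 2.40 Å for C5-C2 proved 0.20 Å too long. For scale, the finished bicycle has C8-C7 measuring 1.55 Å at the product end of the path and C5-C2 measuring 1.53 Å.

Distances are one measure, and bond orders are another. The bond orders are of Wiberg's kind, in the IAO basis and the charges are IAO charges, at B3LYP-D3(BJ)/def2-SVP. The saddle point has a bond order of 0.34 for C8-C7 at the transition state and a bond order of 0.39 for C5-C2. Along the old diene the structure has a bond order of 1.47 for C8-C9, a bond order of 1.41 for C9-C1 and a bond order of 1.43 for C1-C5. The vinyl group comes with a bond order of 1.51 for C7-C2. The motion across the saddle point is a single imaginary frequency of 504i cm-1, and C8-C7 makes up 49% of the stretching of the two forming bonds in the imaginary mode. Along the path the bonds change in one stage, with a synchronicity of 0.94 at the transition state. At the transition state, C5-C2 and C8-C7 are about equally far along. C8-C7 has made 35% of its change in bond order at the transition state, and C5-C2 has made 39% of its change in bond order. The two forming bonds have made 37% of their change in bond order on average. The blind forecast that the transition state would be central does not hold: this is an early transition state. With the geometries unchanged, a better level, ωB97M-V/def2-TZVP, gives this step a reaction energy of -27.9 kcal/mol in free energy.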